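The bonds to be made are named by the labels in `[CH:5]#[N+:1][CH2-:9].C/[N:8]=[CH:4]/CC(F)(F)F>>C[N:8]1[CH2:9][N:1]=[CH:5][C@@H:4]1CC(F)(F)F`: C5-C4 and C9-N8. The step drawn here, read from left to right, is a 1,3-dipolar cycloaddition of a nitrile ylide to an imine. The ylide `[CH:5]#[N+:1][CH2-:9]` is a chain of three heavy atoms, with C5 and C9 at its ends and N1 in the middle. C5 carries one hydrogen and is triply bonded to N1, which has the formal positive charge. N1 is singly bonded to C9, a methylene end with the formal negative charge. The imine `C/[N:8]=[CH:4]/CC(F)(F)F` has a double bond between N8 and C4. N8 carries a methyl group. C4 carries one hydrogen and a trifluoroethyl group. C5 of the ylide bonds to C4 of the imine, and C9 of the ylide bonds to N8. C4-N8 drops to a single bond. The product `C[N:8]1[CH2:9][N:1]=[CH:5][C@@H:4]1CC(F)(F)F` is a neutral five-membered ring of N8, C9, N1, C5 and C4, with a double bond between N1 and C5. C4 is now a stereocentre, and C9 is a methylene between N1 and N8. The two barriers are taken from the separated molecules; one level serves throughout, B3LYP-D3(BJ)/def2-SVP in the gas phase, for geometries and harmonic frequencies too; in this class two molecules meet at the saddle point. No vibration is ever at rest; what all of them keep at absolute zero is the zero-point energy, and its change enters the barrier. +1.8 kcal/mol: that is the correction of this step, whose barrier is 3.5 kcal/mol in electronic energy and 5.3 kcal/mol with zero-point energy. In the 30 steps counted for this class the median correction is +1.7 kcal/mol, four in five from +1.3 kcal/mol to +2.0 kcal/mol; this step's correction lies inside that range. On a further step of the class add 1.7 kcal/mol to the electronic barrier and keep a margin of 0.4 kcal/mol: that held in at least four of five counted steps. For this step the sum is 5.2 kcal/mol, the computed barrier 5.3 kcal/mol: a gap of 0.1 kcal/mol, inside the margin.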